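`CCC(=O)/[CH:7]=[CH:6]/[CH2:5][Se@:4](C)=[O:3]>>CCC(=O)[C@@H:7]([CH:6]=[CH2:5])[O:3][Se:4]C`

`C[Se@@:4](=[O:3])[CH2:5]/[CH:6]=[CH:7]/c1ccccc1Cl>>C[Se:4][O:3][C@H:7](c1ccccc1Cl)[CH:6]=[CH2:5]`

As drawn, from left to right, either reaction is a [2,3]-sigmatropic rearrangement of an allylic sulfoxide or selenoxide (the Mislow-Evans type).

The single change between the two structures is the group on C7: a propanoyl group in the propanoyl member and a 2-chlorophenyl ring in the 2-chlorophenyl member, where the chlorine stands on the ring carbon next to the one bonded to C7. The rest of each reactant is the same. It is an allylic selenoxide in which the selenium Se4 carries a methyl group and the doubly bonded oxygen O3 and is bonded to the methylene carbon C5. C5 is joined to C6, and C6 is joined to C7 by the double bond C7-C6. In both reactions C7-O3 forms and C5-Se4 breaks, while C7-C6 drops to a single bond, C6-C5 rises to a double bond and Se4-O3 drops to a single bond. At the transition state the reacting atoms C7, C6, C5, Se4 and O3 form a ring of five atoms. The varied group stands directly on C7, an atom that gains a bond. In each product C7 is a stereocentre bearing a hydrogen, the varied group, O3 and a vinyl group made up of C6 and C5, and O3 is singly bonded to Se4, which retains its methyl group.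

One set of geometries, from B3LYP-D3(BJ)/def2-SVP, serves both levels; a gap is called only where it is larger than 1.0 kcal/mol; the zero of both barriers is the reactant at its lowest located minimum; electronic energy and the gas phase hold for every barrier here. At B3LYP/def2-SVP the calculation gives 10.3 kcal/mol for the propanoyl member and 9.6 kcal/mol for the 2-chlorophenyl member: 0.7 kcal/mol apart, and so too close to call. At B3LYP-D3(BJ)/def2-SVP one finds a barrier of 9.3 kcal/mol for the propanoyl member and of 8.1 kcal/mol for the 2-chlorophenyl member: the two lie 1.2 kcal/mol apart, and the 2-chlorophenyl member has the lower barrier. With the change of level the propanoyl member's barrier moves by -1.0 kcal/mol and the 2-chlorophenyl member's by -1.5 kcal/mol; the 2-chlorophenyl member's barrier less the propanoyl member's makes a gap of -0.7 kcal/mol before the change and of -1.2 kcal/mol after, a move of 0.5 kcal/mol. Across 156 counted pairs of 125 reactions in this class, a gap moves by 0.5 kcal/mol in the median where a barrier moves by 0.9 kcal/mol (sizes alone), and by 1.6 kcal/mol or less in eight pairs of ten; 88 of the pairs have a gap that is called at B3LYP/def2-SVP: at B3LYP-D3(BJ)/def2-SVP the order is kept in 72 of these, turned round in none and too close to call in 16; this pair is one of those counted. Should a further pair of this class come up, the gap at B3LYP/def2-SVP stands for the gap at B3LYP-D3(BJ)/def2-SVP, give or take 1.6 kcal/mol in eight cases of ten; the barriers themselves move somewhat further: 0.9 kcal/mol in the median against 0.5 kcal/mol, less than twice as far; what is counted is how the change of level carries through a pair, not the error of either level. For this pair the gap's move is 0.5 kcal/mol: within the 1.6 kcal/mol of eight in ten; too close to call at B3LYP/def2-SVP, the pair's order is called at B3LYP-D3(BJ)/def2-SVP: the 2-chlorophenyl member has the lower barrier.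

How often such an estimate holds was counted on some computed cases of the class; for further cases it may hold less often.

With the geometries unchanged, a better level, ωB97M-V/def2-TZVP, gives barriers of 18.5 kcal/mol for the propanoyl member and 17.2 kcal/mol for the 2-chlorophenyl member.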